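How high is the barrier for this step, and how stretched are the two bonds to hydrogen that break at its transition state?

Let us take it patiently, beginning with what the forecaster had. It saw the structures, the bonds that change and the question asked, and it saw no number of the calculation. Here is the step as drawn: `N([C@@H]1C2[C@H](CCC1)[C@H]1N(C=2[C@:1]([O-:2])(OC)[NH+:4]2CCCC2)C([C@@H]1[C@H](O)C)=O)C1CCCC1.[nH:11]1cccc[c:3]1=[O:6]>>[OH:2][C@@:1](C1=C2[C@@H](NC3CCCC3)CCC[C@@H]2[C@@H]2[C@@H]([C@@H](C)O)C(=O)N12)(OC)[N:4]1CCCC1.c1[c:3]([n:11]ccc1)[OH:6]`

The drawing shows a proton relay via 2-pyridone which converts a zwitterionic tetrahedral adduct into the neutral one.

Read the drawing first. In the reactants, C1 carries a methoxy group, O2 with a formal negative charge and N4 with a formal positive charge. H4 sits on N4. In the pyridone, H11 sits on N11, and O6 is double-bonded to C3. In the products, O2 bears the former H11 and O6 bears the former H4, while N4 and N11 carry no formal charge. Two bonds form, O2-H11 and H4-O6. Two bonds break, N4-H4 and N11-H11.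

Now the forecaster's reasoning. The forecaster reasoned that separated charges so close together at C1 would be very unfavourable in the gas phase. It reasoned that the alkoxide would be strongly basic with nothing to calm it. It thought that H4 would be unusually acidic with N4 on a carbon bearing two oxygens. It reasoned that the remaining cost would come from the ring switching tautomer and from brief charge build-up on the pyridone.

For the lengths, the forecaster expected the two transfers to be out of step. It reasoned that the alkoxide would be the stronger driver. H11 should then sit mostly on O2 at the transition state, and N11-H11 should be well stretched. The forecaster judged that the release of H4 to O6 would be strongly downhill. N4-H4 should therefore be only moderately stretched at a transition state that is early for that proton.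

Now to the calculation.

Behind the geometries and energies stands OrbMol v2 (a neural network potential).

Gas-phase free energy (298 K, 1 atm, low modes treated after Grimme) is meant, counted from the reactant-side minimum; at the start of the path the molecules lie together as a single complex.

For the balance of the step, the calculation gives a reaction energy that comes to -4.2 kcal/mol between the two end minima, the products lying together as one complex. For the climb itself, it has a barrier that comes to 1.2 kcal/mol. The blind forecast of 3.0 kcal/mol for the barrier came out 1.8 kcal/mol too high. A single arrangement and conformer of the partners was followed, and a lower one is not ruled out.

Next come the bonds, and a word on terms is needed. GFN2-xTB yielded the Wiberg bond orders.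

Take the two bonds that form. O2-H11 at the saddle point, 1.17 Å, is shorter than H4-O6, 1.44 Å. The saddle point has O2-H11 with a bond order of 0.49 at the transition state and H4-O6 with a bond order of 0.23. The products have O2-H11 of length 0.99 Å at the end of the path and H4-O6 measuring 1.00 Å at the end of the path. Two carbon-oxygen bonds belong in the same picture, and the saddle point has C1-O2 with a bond order of 1.12 in the transition structure and O6-C3 with a bond order of 1.38.

Now the two bonds that break, which your question asked about. On the pyridone, the saddle point has N11-H11 with a bond order of 0.38. The optimised structures give N11-H11 of length 1.05 Å at the reactant end of the path and N11-H11 measuring 1.33 Å at the saddle. The forecast of 1.40 Å for N11-H11 turned out 0.07 Å too long.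

On the other partner, the saddle point has N4-H4 with a bond order of 0.66. The lengths are N4-H4 measuring 1.05 Å in the path's first minimum and N4-H4 measuring 1.12 Å at the saddle. The forecast of 1.22 Å for N4-H4 lay 0.10 Å too long. The potential was trained to match ωB97M-V/def2-TZVPD. A correction fitted to DFT on like steps lowered the energy of the saddle point by three tenths of a kcal/mol.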